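`N#C[C:7]#[C:9]C#N.C[BH:3]C`

Notes to self, straight from the drawing. Each alkyne carbon, C7 and C9, carries a cyano group, and the partner's B3 holds two methyl groups and H3. Left side, two separate molecules: `N#C[C:7]#[C:9]C#N` and `C[BH:3]C`. Right side, one molecule: `C[B:3](C)/[C:7](C#N)=[CH:9]/C#N`. The step drawn here, read from left to right, is a hydroboration of an alkyne by a free monomeric borane, boron and hydrogen adding to one side over four centres.

The alkyne is a chain of four carbons with a nitrogen at each end and three triple bonds; the middle one, C7-C9, is the one that reacts. The borane has three groups on boron and nothing else. The product is an alkene with boron on one of its carbons. Two bonds are new: C7-B3 and C9-H3. One is gone: B3-H3, as H3 passes from B3 to C9. C7-C9 is drawn triple on the left and double on the right. In the product, C7 holds B3, a cyano group and C9; C9 holds the former H3, a cyano group and C7.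

Electronic energies in the gas phase are used throughout; both levels are run on one set of geometries, from B3LYP-D3(BJ)/def2-SVP; reaction energies are differences between the separate, relaxed molecules of the two sides. From M06-2X/def2-TZVP to ωB97M-V/def2-TZVP this step's reaction energy goes from -56.5 kcal/mol to -59.0 kcal/mol, a shift of -2.5 kcal/mol. Over 104 counted steps of this class, the shift has its median at -1.9 kcal/mol; -2.3 kcal/mol to -1.4 kcal/mol holds eight of ten; among those counted, this step lies under that span. On a further step of the class, its reaction energy at M06-2X/def2-TZVP less 1.9 kcal/mol stands for the one at ωB97M-V/def2-TZVP, usually to within 0.5 kcal/mol, that span's farthest reach from its median; that margin is on the change of level alone. Worked on this step, -56.5 kcal/mol less 1.9 kcal/mol makes -58.4 kcal/mol, against -59.0 kcal/mol at ωB97M-V/def2-TZVP, a gap of 0.6 kcal/mol, outside the margin.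

How often such an estimate holds was counted on some computed cases of the class; for further cases it may hold less often.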